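`C[C:6]1(C)[C:1](=O)[O:2][C@@H:8]1c1ccoc1>>C[C:6](C)=[CH:8]c1ccoc1.O=[C:1]=[O:2]`

`CC(C)(C)[C@@H:8]1[O:2][C:1](=O)[C:6]1(C)C>>CC(C)(C)[CH:8]=[C:6](C)C.O=[C:1]=[O:2]`

Each of the two reactions drawn here, read from left to right, is a loss of carbon dioxide from a beta-lactone ([2+2] cycloreversion to an alkene).

One group changes from the 3-furyl member to the tert-butyl member, and it sits on C8: a furan ring joined through a ring carbon in the 3-furyl member, a tert-butyl group joined through its quaternary carbon in the tert-butyl member. Everything else on the two starting molecules is drawn alike, apart from the opposite configuration at C8, which does not affect the barriers. Each molecule is a cyclic ester built on a four-membered ring of three carbons and one oxygen. Going round that ring, C1 is the carbonyl carbon, O2 is the ring oxygen on C1, C8 is the carbon on O2, and C6 closes the ring back to C1. C8 holds one hydrogen beside the changed group, and C6 holds two methyl groups. In both reactions, C6-C1 and C8-O2 break, and no bond forms between atoms that were not already joined. C6-C8 rises to a double bond, and so does O2-C1. The changed group stands directly on C8, an atom that loses a bond, and next to C6. The products are carbon dioxide, holding C1, O2 and the carbonyl oxygen, and an alkene in which C6 keeps its two methyl groups and C8 its hydrogen and the changed group.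

The kind of energy and the medium stay the same throughout: electronic energy, in the gas phase; no structure is optimised anew for either level: the geometries are those of B3LYP-D3(BJ)/def2-SVP; the two barriers have the same kind of zero: the reactant at its lowest located minimum; gaps of 1.0 kcal/mol or less are left uncalled.

At M06-2X/def2-TZVP one finds a barrier of 39.6 kcal/mol for the 3-furyl member and of 41.3 kcal/mol for the tert-butyl member, a gap of 1.7 kcal/mol with the 3-furyl member as the lower.

At ωB97M-V/def2-TZVP, the 3-furyl member has a barrier of 39.4 kcal/mol and the tert-butyl member one of 40.8 kcal/mol: the two lie 1.4 kcal/mol apart, and the 3-furyl member has the lower barrier.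

From M06-2X/def2-TZVP to ωB97M-V/def2-TZVP the 3-furyl member's barrier moves by -0.2 kcal/mol and the tert-butyl member's by -0.5 kcal/mol; the gap, the tert-butyl member's barrier less the 3-furyl member's, goes from +1.7 kcal/mol to +1.4 kcal/mol: a move of 0.3 kcal/mol.

Among 196 counted pairs that 106 reactions of the class form, the sizes of the moves have these medians: 0.6 kcal/mol for a barrier, 0.3 kcal/mol for a gap; for eight of ten gaps the move is 0.5 kcal/mol or less; the order that is called at M06-2X/def2-TZVP, in 145 pairs, stands at ωB97M-V/def2-TZVP in 139, is turned round in none and is too close to call in 6; the count takes in this pair too.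

Turning to a further pair of the class, carry the gap over from M06-2X/def2-TZVP to ωB97M-V/def2-TZVP unchanged and allow 0.5 kcal/mol, which covers eight cases of ten; a barrier by itself moves by 0.6 kcal/mol in the median, at least twice as far as a gap (0.3 kcal/mol); the 0.5 kcal/mol comes from the spread of the gaps' moves and says nothing of the error of either level.

With 0.3 kcal/mol, the move of this pair's gap lies within the allowance of 0.5 kcal/mol; the order of the two holds, with the 3-furyl member the lower at M06-2X/def2-TZVP as at ωB97M-V/def2-TZVP.

How often such an estimate holds was counted on some computed cases of the class; for further cases it may hold less often.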